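The reactant end of the path holds two molecules, and the step as drawn runs `CCC(=O)[N-:9][N+:6](C)=[CH2:4].O=C(C(F)(F)F)[CH:3]=[CH2:8]>>CCC(=O)[N:9]1[N:6](C)[CH2:4][CH2:8][C@@H:3]1C(=O)C(F)(F)F`. The step drawn here, read from left to right, is a 1,3-dipolar cycloaddition of an azomethine imine to an alkene. The dipole contains a chain of three atoms, C4, N6 and N9. N9 carries the formal negative charge and bears a propanoyl group, a carbonyl group with an ethyl chain on it. N6 carries the formal positive charge and a methyl group, and it is doubly bonded to the methylene carbon C4. The alkene has C8 as its terminal methylene carbon and C3 as its inner carbon, and C3 bears the trifluoroacetyl group. Two bonds must form: C4-C8 joins the methylene ends of the two molecules, and N9-C3 joins the negatively charged nitrogen to the inner alkene carbon. C4-N6 drops to a single bond, and C8-C3 drops to a single bond. The product `CCC(=O)N1[C@@H](C(=O)C(F)(F)F)CCN1C` holds a five-membered ring with two adjacent nitrogen atoms, its formal charges are gone, and it carries one stereocentre in the drawing. The transition state of this path is exo, with the carbonyl of the trifluoroacetyl group s-cis to the C8-C3 double bond.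

Here the level is B3LYP-D3(BJ)/def2-SVP in the gas phase, energies are told in electronic energy and a barrier is measured from the complex of the two partners, save where something else is named. By bond order is meant the Wiberg bond order in the IAO basis. The atoms to watch are the pair C4 and C8 and the pair N9 and C3. 3% of the way along the stretch of the path in which the bonds change, the electronic energy at B3LYP-D3(BJ)/def2-SVP in the gas phase lies 5.6 kcal/mol above the complex of the two partners; C4-C8 measures 2.69 Å (bond order 0.08), N9-C3 measures 2.86 Å (0.04).

Where on the path does the transition state lie? 33% of the stretch of the path in which the bonds change lies before the transition state. The calculation finds for the saddle point a 9.6 kcal/mol barrier at B3LYP-D3(BJ)/def2-SVP in the gas phase, in electronic energy, above the complex of the two partners. Beside it stands a 13.2 kcal/mol barrier at ωB97M-V/def2-TZVP//B3LYP-D3(BJ)/def2-SVP in the gas phase, in electronic energy, above the complex of the two partners. How far have the two forming bonds come at that point? At the transition state the two forming bonds stand, on average, at 29% of their change in bond order; under 40% counts as early and over 60% as late, so it is early; the per cent of the stretch measures something else, the place on the way. Which of the two, C4-C8 or N9-C3, has come further there? At the transition state, C4-C8 is further along than N9-C3.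

Do the two bonds change together or one after the other? Along the path C4-C8 changes before N9-C3. The path runs in two stages through a single transition state, with no minimum between them. At which places on the stretch does each bond reach its midpoint? C4-C8 is half changed at 36% of the stretch of the path in which the bonds change, and N9-C3 is half changed at 73% of that stretch.

Attention then returns to C4-C8 and N9-C3. 97% of the way along the stretch of the path in which the bonds change, the electronic energy at B3LYP-D3(BJ)/def2-SVP in the gas phase lies 13.6 kcal/mol below the complex of the two partners; C4-C8 measures 1.55 Å (bond order 0.98), N9-C3 measures 1.62 Å (0.85). The path goes on beyond the point at 97% of that stretch: the energy there is still 15.7 kcal/mol above the minimum at the product end of the path. The calculation gives a -29.3 kcal/mol reaction energy at B3LYP-D3(BJ)/def2-SVP in the gas phase, in electronic energy, between the minima at the two ends of the path.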